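Question: what barrier and what geometry belong to the step `COC(=O)[C:8]1=[C:6](c2ccc(C#N)cc2)[CH2:9][C:5](=[O:4])[CH2:3]1>>COC(=O)[C:8]([C:6](c1ccc(C#N)cc1)=[CH2:9])=[CH2:3].[C-:5]#[O+:4]`?

On seeing the structures, the forecaster thought that the ketone carbon C5 would leave the ring with its oxygen O4 as carbon monoxide. As drawn, from left to right, this step is a cheletropic loss of carbon monoxide from a cyclic ketone to a diene. The ring of the ketone has five members. C5 bears O4 and is bonded to the two ring methylene carbons C3 and C9. The ester group sits on C8, the cyanophenyl group sits on C6, and C6-C8 is the double bond of the ring. As drawn, C9-C5 and C3-C5 break, C9-C6 and C8-C3 rise to a double bond, C6-C8 drops to a single bond, and C5-O4 becomes the triple bond of carbon monoxide.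

The forecaster mistakenly pictured the electron pairs of the two breaking bonds folding into the ring to give the diene; in fact one pair leaves as the lone pair on the carbon of carbon monoxide. The forecaster argued that the ester group and the cyanophenyl group would conjugate with the growing diene. It expected this to lower the barrier somewhat, though not dramatically. It reasoned that the step would still have to break two carbon-carbon single bonds, and that the return would be only the carbon monoxide triple bond and the conjugation of the diene. The forecaster expected the loss of carbon monoxide from this ring to be costly. The forecaster expected both bonds to C5 to be well stretched but unequal. It reasoned that the bond to C3 beside the ester-bearing carbon would be further along and that C9-C5 would lag. The forecaster judged the transition state central because those bonds would stand between bonded and separated while the diene would be only partly formed.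

The calculation locates a saddle point with a single imaginary frequency of 475i cm-1. The path runs in one stage. Take C9-C5, the bond on the side of C6: the optimised structures have a C9-C5 distance of 1.53 Å at the reactant end of the path and a C9-C5 distance of 2.18 Å at the transition state. The forecast of 2.15 Å for C9-C5 came out 0.03 Å too short, which counts as a hit. Now C3-C5, the bond on the side of C8: it runs from a C3-C5 distance of 1.53 Å at the reactant end of the path to a C3-C5 distance of 2.09 Å at the transition state. The forecast of 2.35 Å for C3-C5 came out 0.26 Å too long.

The electronic picture comes next. Bond orders are Wiberg bond orders in the IAO basis and charges are IAO charges, at B3LYP-D3(BJ)/def2-SVP. The two bonds to the ketone carbon show a C9-C5 bond order of 0.36 at the transition state and a C3-C5 bond order of 0.42. Along the carbon chain of the coming diene stand a C9-C6 bond order of 1.44, a C8-C3 bond order of 1.38 and a C6-C8 bond order of 1.31. The departing carbonyl has a C5-O4 bond order of 2.28. The ketone carbon C5 carries a charge of 0.39 e on C5 at the reactant end of the path and a charge of 0.22 e on C5 at the transition state. Its neighbour C3 has a charge of -0.30 e on C3 at the reactant end of the path and a charge of -0.24 e on C3 at the transition state. Its neighbour C9 has a charge of -0.30 e on C9 at the reactant end of the path and a charge of -0.27 e on C9 at the transition state. The motion over the saddle point divides as well: C9-C5 makes up 45% of the stretching of the two breaking bonds in the imaginary mode, and C3-C5 makes up 55% of the stretching of the two breaking bonds in the imaginary mode. How far have the bonds come? C9-C5 has made 63% of its change in bond order at the transition state, and C3-C5 has made 57% of its change in bond order. The forecaster's guess that C3-C5 would be further along and that C9-C5 would lag does not hold. On average the two breaking bonds stand at 60% of their change in bond order, with a synchronicity of 0.95 at the transition state. As to position along the path, the blind forecast that the transition state would be central holds: the transition state is central.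

What remains is the cost of the step. The level is ωB97M-V/def2-TZVP//B3LYP-D3(BJ)/def2-SVP in the gas phase and the energies are given in electronic energy, unless something else is named; a barrier is counted from the minimum at the reactant end of the path. The calculation assigns the step a 23.8 kcal/mol reaction energy in electronic energy between the minima at the two ends of the path at ωB97M-V/def2-TZVP//B3LYP-D3(BJ)/def2-SVP in the gas phase. Two continuum treatments of a surrounding medium come next. Going from the gas phase to the SMD (solvation model based on density) continuum model of toluene at B3LYP-D3(BJ)/def2-SVP, in electronic energy, raises the barrier, counted from the reactant at its lowest located minimum, by 3.6 kcal/mol. Going from the gas phase to the SMD (solvation model based on density) continuum model of acetonitrile at B3LYP-D3(BJ)/def2-SVP, in electronic energy, raises the barrier, counted from the reactant at its lowest located minimum, by 4.6 kcal/mol. Now the height of the barrier itself.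

On the geometries optimised at B3LYP-D3(BJ)/def2-SVP, the saddle point's and those of the minima on both sides, the barrier in electronic energy above the minimum at the reactant end of the path in the gas phase comes to 54.9 kcal/mol at B3LYP-D3(BJ)/def2-SVP, 62.1 kcal/mol at PBE0-D3(BJ)/def2-SVP, 63.0 kcal/mol at ωB97X-D/def2-SVP, 59.0 kcal/mol at ωB97X-D/def2-TZVP and 55.8 kcal/mol at ωB97M-V/def2-TZVP. The blind forecast of 42.0 kcal/mol for the barrier in electronic energy above the minimum at the reactant end of the path at ωB97M-V/def2-TZVP//B3LYP-D3(BJ)/def2-SVP in the gas phase came out 13.8 kcal/mol too low.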